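Start with the bonds to be made and broken, and read them off the drawing: `CC[N+:5](=[CH2:4])[O-:2].COC[C:8](C)=[S:1]>>CC[N:5]1[CH2:4][S:1][C@:8](C)(COC)[O:2]1`. C4-S1 and O2-C8 are the new bonds. C4-N5 drops to a single bond, and S1-C8 drops to a single bond as well. As drawn, from left to right, this step is a 1,3-dipolar cycloaddition of a nitrone to a thiocarbonyl group. Partner A is `[CH2:4]=[N+:5]([O-:2])CC`, which bears O2, C4 and N5, and partner B is `COC[C:8](C)=[S:1]`, which bears S1 and C8.

Which groups sit on the reacting atoms? C4 is a methylene end. N5 bears the ethyl group and a formal positive charge, and its neighbour O2 bears a formal negative charge. C8 bears a methyl group and the methoxymethyl group, and S1 is doubly bonded to it. Each new bond joins one partner to the other, so a ring of five atoms closes: N5, C4, S1, C8 and O2.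

That leaves you with four questions. How far has each bond come at the saddle point? Where does that point lie between reactants and product? Which partner gives electrons? How high is the barrier, and where does the step end?

By bond order is meant the Wiberg bond order in the IAO basis, by charge the IAO charge, at B3LYP-D3(BJ)/def2-SVP. Take the geometry to begin with. The optimised structure has lengths of 2.57 Å for C4-S1 and 2.08 Å for O2-C8 at the transition state, on the way to C4-S1 at 1.86 Å at the product end of the path and O2-C8 at 1.46 Å. And the new bonds in terms of bond order? The bond order of C4-S1 at the transition state, 0.28, and that of O2-C8, 0.33, are about the same. On average the two forming bonds stand at 30% of their change in bond order at the transition state, and the step shows a synchronicity of 0.91 at the transition state. What of the bonds already present? You find a C4-N5 bond order of 1.49 at the transition state, an S1-C8 bond order of 1.48 and an N5-O2 bond order of 1.19. The saddle point is early.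

Now, who gives electrons? The gap from the HOMO of partner A to the LUMO of partner B at B3LYP-D3(BJ)/def2-SVP, 4.0 eV, is smaller than the gap from the HOMO of partner B to the LUMO of partner A at B3LYP-D3(BJ)/def2-SVP, 5.3 eV. Partner A has given up 0.11 e of charge at the transition state, and partner B has taken up 0.11 e of charge at the transition state.

Last come the energies. What follows is electronic energy at ωB97M-V/def2-TZVP on geometries from B3LYP-D3(BJ)/def2-SVP in the gas phase, with each barrier counted from the complex of the two partners, wherever nothing else is named. How high is the climb? The calculation gives a 4.7 kcal/mol barrier above the complex of the two partners, in electronic energy at ωB97M-V/def2-TZVP//B3LYP-D3(BJ)/def2-SVP in the gas phase. And where does the step end? It ends with a reaction energy that comes to -25.0 kcal/mol between the minima at the two ends of the path, in electronic energy at ωB97M-V/def2-TZVP//B3LYP-D3(BJ)/def2-SVP in the gas phase.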